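The reaction as drawn is `C1CC1[N+:9](=[CH2:5])[O-:4].C[C:7](CO)=[CH2:2]>>C[C@:7]1(CO)[CH2:5][N:9](C2CC2)[O:4][CH2:2]1`. One partner, `[CH2:5]=[N+:9]([O-:4])C1CC1`, has N9 at its centre: N9 bears a cyclopropyl ring and the formal positive charge, and it is joined to the methylene carbon C5 by a double bond and to O4, which bears the formal negative charge, by a single bond. The other partner, `[CH2:2]=[C:7](C)CO`, has a double bond between C7 and C2. C2 is a methylene end with no substituent, while C7 carries a methyl group and a hydroxymethyl group.

As drawn, from left to right, this step is a 1,3-dipolar cycloaddition of a nitrone to an alkene.

Two bonds form, C5-C7 and O4-C2. C5-N9 drops to a single bond, and C7-C2 drops to a single bond. The product, `C[C@@:7]1(CO)[CH2:2][O:4][N:9](C2CC2)[CH2:5]1`, has a ring of five atoms: C5 is joined to N9, N9 to O4, O4 to C2, C2 to C7, and C7 back to C5. The cyclopropyl ring stays on N9, and C7 now has four carbon neighbours: C2, C5, the methyl carbon and the hydroxymethyl carbon. Neither formal charge remains in the product as drawn.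

Three things remain open: how far apart the reacting atoms stand along the way, where the transition state lies, and how high it is. Two conventions apply to all that comes. The level is B3LYP-D3(BJ)/def2-SVP in the gas phase, the energies are given in electronic energy and a barrier is counted from the complex of the two partners, unless something else is named. Bond orders are Wiberg bond orders in the IAO basis and charges are IAO charges.

Start with the distances C5-C7 and O4-C2. 23% into the stretch of the path in which the bonds change, the electronic energy at B3LYP-D3(BJ)/def2-SVP in the gas phase stands at 10.1 kcal/mol above the complex of the two partners; C5-C7 is 2.48 Å long (bond order 0.11), O4-C2 is 2.40 Å long (0.12).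

Where does the transition state lie? The transition state lies at 52% of the stretch of the path in which the bonds change.

How far have the bond changes come at that point? Judged by how far the bond changes have come at the transition state, 42% on average (under 40% early, over 60% late), the transition state is central; the per cent of the stretch says where it lies on the way, which is another measure. Along the path the bonds change in one stage.

How high is the transition state? The calculation finds a barrier of 16.7 kcal/mol at B3LYP-D3(BJ)/def2-SVP in the gas phase, in electronic energy, above the complex of the two partners. Beside it stands a barrier of 19.9 kcal/mol at ωB97M-V/def2-TZVP//B3LYP-D3(BJ)/def2-SVP in the gas phase, in electronic energy, above the complex of the two partners.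

Then look again at C5-C7 and O4-C2. 74% into the stretch of the path in which the bonds change, the electronic energy at B3LYP-D3(BJ)/def2-SVP in the gas phase stands at 8.3 kcal/mol above the complex of the two partners; C5-C7 is 1.80 Å long (bond order 0.76), O4-C2 is 1.91 Å long (0.65).

The point at 74% of that stretch is not the path's end: its energy stands 26.8 kcal/mol above the minimum at the product end of the path. The step has a reaction energy of -18.5 kcal/mol at B3LYP-D3(BJ)/def2-SVP in the gas phase, in electronic energy, between the minima at the two ends of the path.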